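Which bonds have to be made and broken in `C/[C:3](C1CC1)=[S+:2]\[O-:7].CC(=O)[C:1]#[CH:6]>>CC(=O)[C:1]1=[CH:6][O:7][S:2][C@:3]1(C)C1CC1`? Two bonds are new, C3-C1 and O7-C6. C3-S2 drops to a single bond, and C1-C6, a triple bond on the left, drops to a double bond. S2-O7 is drawn single on both sides. No bond is broken outright.

C3 carries the methyl and the cyclopropyl group, C1 carries the acetyl group, and C6 carries its hydrogen. On the left, S2 bears the formal positive charge and O7 the negative one. C3, S2 and O7 come from one molecule, C1 and C6 from the other, so a ring of five atoms closes. The step drawn here, read from left to right, is a 1,3-dipolar cycloaddition of a sulfine (a thiocarbonyl oxide) to an alkyne.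

Where do the numbers for this step come from? The saddle point and the minima on both sides were optimised at B3LYP-D3(BJ)/def2-SVP, and every other level named below is a single point on those geometries. The level is B3LYP-D3(BJ)/def2-SVP in the gas phase and the energies are given in electronic energy, unless something else is named; a barrier is counted from the separated molecules.

What does a change of level do to the barrier? The first change keeps the basis set. Set against B3LYP-D3(BJ)/def2-SVP, B3LYP/def2-SVP//B3LYP-D3(BJ)/def2-SVP raises the barrier, counted from the separated molecules, by 9.6 kcal/mol, both in electronic energy in the gas phase. Three levels remain, one functional on three basis sets. With the first of these basis sets, set against B3LYP-D3(BJ)/def2-SVP, M06-2X/6-31G(d)//B3LYP-D3(BJ)/def2-SVP raises the barrier, counted from the separated molecules, by 3.8 kcal/mol, both in electronic energy in the gas phase. With the second, set against B3LYP-D3(BJ)/def2-SVP, M06-2X/6-311+G(d,p)//B3LYP-D3(BJ)/def2-SVP raises the barrier, counted from the separated molecules, by 6.1 kcal/mol, both in electronic energy in the gas phase. With the third, set against B3LYP-D3(BJ)/def2-SVP, M06-2X/def2-TZVP//B3LYP-D3(BJ)/def2-SVP raises the barrier, counted from the separated molecules, by 11.7 kcal/mol, both in electronic energy in the gas phase.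

How high, then, does the barrier stand at each level? For the level of the geometries themselves, the calculation gives a barrier of 4.4 kcal/mol in electronic energy above the separated molecules at B3LYP-D3(BJ)/def2-SVP in the gas phase. The level that kept the basis set brings a barrier of 14.0 kcal/mol in electronic energy above the separated molecules at B3LYP/def2-SVP//B3LYP-D3(BJ)/def2-SVP in the gas phase. Turning to the other functional, the first basis set brings a barrier of 8.1 kcal/mol in electronic energy above the separated molecules at M06-2X/6-31G(d)//B3LYP-D3(BJ)/def2-SVP in the gas phase. The second one comes out with a barrier of 10.4 kcal/mol in electronic energy above the separated molecules at M06-2X/6-311+G(d,p)//B3LYP-D3(BJ)/def2-SVP in the gas phase. The third one arrives at a barrier of 16.1 kcal/mol in electronic energy above the separated molecules at M06-2X/def2-TZVP//B3LYP-D3(BJ)/def2-SVP in the gas phase.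

One question is left: how far apart in energy do the two sides of the step lie, the sulfine and the alkyne on the left and the ring on the right? The levels stand in the same order here. The opening figure is a reaction energy of -69.0 kcal/mol in electronic energy between the separate, relaxed molecules of the two sides at B3LYP-D3(BJ)/def2-SVP in the gas phase. Next comes a reaction energy of -59.7 kcal/mol in electronic energy between the separate, relaxed molecules of the two sides at B3LYP/def2-SVP//B3LYP-D3(BJ)/def2-SVP in the gas phase. The other functional opens with a reaction energy of -72.3 kcal/mol in electronic energy between the separate, relaxed molecules of the two sides at M06-2X/6-31G(d)//B3LYP-D3(BJ)/def2-SVP in the gas phase. Its second basis set brings a reaction energy of -65.8 kcal/mol in electronic energy between the separate, relaxed molecules of the two sides at M06-2X/6-311+G(d,p)//B3LYP-D3(BJ)/def2-SVP in the gas phase. Its third brings a reaction energy of -55.9 kcal/mol in electronic energy between the separate, relaxed molecules of the two sides at M06-2X/def2-TZVP//B3LYP-D3(BJ)/def2-SVP in the gas phase.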